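`C=CC[N+:4](=[CH2:6])[O-:7].C[C:1]#[CH:2]`

Notes to self, nitrone plus propyne. Start with the ring of reacting atoms: C6, N4, O7 from one molecule and C2, C1 from the other, five atoms at the transition state. The three-atom piece comes from `C=CC[N+:4](=[CH2:6])[O-:7]`, where N4 carries the formal positive charge, O7 the formal negative charge, C6 is a methylene end doubly bonded to N4, and an allyl group hangs on N4 as a spectator. The two-atom piece comes from `C[C:1]#[CH:2]`, with the methyl group on C1 and a hydrogen on C2. The product is `C=CC[N:4]1[CH2:6][C:1](C)=[CH:2][O:7]1`, a five-membered ring with nitrogen and oxygen side by side.

Bookkeeping from the drawings. C6-C1 forms and O7-C2 forms. C6-N4 drops to a single bond. The triple bond C1-C2 ends as a double bond inside the new ring. The formal charges on N4 and O7 are gone in the product. The methyl-bearing carbon ends up next to the methylene carbon, and the carbon with the hydrogen ends up on oxygen.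

Questions to carry along the path. How many stages does the path have? Where on it does the transition state lie? How high is the barrier? At what point does each of the two new bonds reach the midpoint of its change?

Conventions, said once. For the bonding numbers, by bond order is meant the Wiberg bond order in the IAO basis, by charge the IAO charge. For the energies, what follows is electronic energy at B3LYP-D3(BJ)/def2-SVP in the gas phase wherever nothing else is named, with each barrier counted from the complex of the two partners.

Stages to begin with: the path runs in one stage.

Now walk from the reactant end. The thing to watch on the climb is the pair of gaps between the two molecules, carbon to carbon and oxygen to carbon. In the calculation, at 24% of the stretch of the path in which the bonds change the electronic energy at B3LYP-D3(BJ)/def2-SVP in the gas phase is 14.2 kcal/mol above the complex of the two partners, with C6-C1 at 2.38 Å (bond order 0.18), O7-C2 at 2.26 Å (0.18).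

Next question is where the top sits. Along this coordinate, the transition state comes at 38% of the stretch of the path in which the bonds change. Also, judged by how far the bond changes have come, the transition state is early.

Then the midpoints of the two new bonds. For the carbon-carbon one, C6-C1 reaches half of its change at 49% of the stretch of the path in which the bonds change. For the oxygen-carbon one, O7-C2 reaches half of its change at 55% of that stretch.

Past the top, look at the same two distances again, and at where the energy now stands against the starting complex. The computed path shows that at 76% of the stretch of the path in which the bonds change the electronic energy at B3LYP-D3(BJ)/def2-SVP in the gas phase is 9.5 kcal/mol below the complex of the two partners, with C6-C1 at 1.72 Å (bond order 0.85), O7-C2 at 1.76 Å (0.78).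

That leaves the height of the top itself. The path's own level gives a barrier of 16.5 kcal/mol in electronic energy above the complex of the two partners at B3LYP-D3(BJ)/def2-SVP in the gas phase. A single point on the same geometry gives a barrier of 19.5 kcal/mol in electronic energy above the complex of the two partners at ωB97M-V/def2-TZVP//B3LYP-D3(BJ)/def2-SVP in the gas phase.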